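The open-chain partner `Cl[C:5]([CH:6]=[CH2:1])=[CH2:7]` carries a chlorine on C5, one of its two inner carbons; C6 next to it bears only hydrogen, and C1 and C7 are the methylene ends. The ring partner `O=C1C=C(Br)C(=O)[CH:8]=[CH:9]1` offers C8 and C9, each bonded to a carbonyl carbon. The bromine sits on the other double bond of that ring, away from the reacting atoms.

Which bonds have to change to reach `O=C1C(Br)=CC(=O)[C@@H:9]2[CH2:7][C:5](Cl)=[CH:6][CH2:1][C@H:8]12`? C1-C8 forms and C7-C9 forms. C1-C6 drops to a single bond, C5-C7 drops to a single bond, C8-C9 drops to a single bond, and C6-C5 rises to a double bond. At the saddle point the reacting atoms make a ring of six, in the exo arrangement.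

How high is the saddle point? A convention comes before any figure: unless something else is named, an energy here is an electronic energy at ωB97M-V/def2-TZVP on geometries from B3LYP-D3(BJ)/def2-SVP in the gas phase, and a barrier is counted from the separated molecules. For this step the calculation finds a barrier of 15.9 kcal/mol in electronic energy above the separated molecules at ωB97M-V/def2-TZVP//B3LYP-D3(BJ)/def2-SVP in the gas phase.

What does the figure become when the two partners are already in contact at the start of the count? Taken from that zero, the same saddle point stands at a barrier of 20.1 kcal/mol in electronic energy above the complex of the two partners at ωB97M-V/def2-TZVP//B3LYP-D3(BJ)/def2-SVP in the gas phase.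

How far apart are the two zeros at the level of the geometries themselves? There, counted from the complex of the two partners the barrier in electronic energy at B3LYP-D3(BJ)/def2-SVP in the gas phase is 6.6 kcal/mol higher than counted from the separated molecules. The depth of the complex is no sharp number here: in a double-zeta basis close partners borrow each other's basis functions, and that lowers both the complex and the transition state by a few kcal/mol against the separated molecules.

What do other levels make of the same geometries? Side by side, with the saddle point and the minima on both sides kept as optimised at B3LYP-D3(BJ)/def2-SVP, the barrier in electronic energy above the separated molecules in the gas phase comes to 9.4 kcal/mol at B3LYP-D3(BJ)/def2-SVP, 12.2 kcal/mol at M06-2X/6-31G(d), 15.3 kcal/mol at M06-2X/def2-TZVP, 9.6 kcal/mol at PBE0-D3(BJ)/def2-TZVP and 15.9 kcal/mol at ωB97M-V/def2-TZVP. Against the geometry's own level, in electronic energy in the gas phase, the change from B3LYP-D3(BJ)/def2-SVP to M06-2X/def2-TZVP//B3LYP-D3(BJ)/def2-SVP raises the barrier, counted from the separated molecules, by 5.9 kcal/mol. For another functional, in electronic energy in the gas phase, the change from B3LYP-D3(BJ)/def2-SVP to PBE0-D3(BJ)/def2-TZVP//B3LYP-D3(BJ)/def2-SVP moves the barrier, counted from the separated molecules, by 0.1 kcal/mol, which counts as about the same.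

What does a surrounding medium do to the count? For the one medium, going from the gas phase to the SMD (solvation model based on density) continuum model of toluene at B3LYP-D3(BJ)/def2-SVP, in electronic energy, moves the barrier, counted from the separated molecules, by 0.0 kcal/mol, which counts as about the same. For the other, going from the gas phase to the SMD (solvation model based on density) continuum model of acetonitrile at B3LYP-D3(BJ)/def2-SVP, in electronic energy, lowers the barrier, counted from the separated molecules, by 1.1 kcal/mol.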